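Start with the groups at the reacting atoms in the drawn reaction, `O=[c:3]1[o:5][n:2][c:8]([CH2:6]c2cccc(C(F)(F)F)c2)[o:9]1>>O=[C:3]=[O:5].FC(F)(F)c1cccc([CH2:6][N:2]=[C:8]=[O:9])c1`. The step drawn here, read from left to right, is a loss of carbon dioxide from a dioxazolone to an isocyanate (the Lossen type). The dioxazolone on the left is a five-membered ring of two carbons, two oxygens and one nitrogen. C3 is its carbonyl carbon: it carries a carbonyl oxygen outside the ring and is bonded to the ring oxygens O5 and O9. O5 is bonded to the ring nitrogen N2, which bears no substituent, and N2 is bonded to C8, which also holds O9. On C8 sits the ring's one substituent, the methylene carbon C6. C6 carries two hydrogens and a phenyl ring, and that phenyl ring has a trifluoromethyl group in the meta position. The right side has two molecules. One is carbon dioxide, made up of C3, its carbonyl oxygen and O5. The other is the isocyanate, an open chain running from C6 through N2 and C8 to O9, with the phenyl ring on C6. In the drawing, C6 passes from C8 to N2: C6-N2 forms and C6-C8 breaks. N2-O5 breaks as well, and so does C3-O9, which opens the ring on both sides of C3. C8-O9 rises to a double bond, with O9 now the end atom of the chain. O5-C3 rises to a double bond too, giving carbon dioxide its second carbon-oxygen double bond. Both levels are run on one set of geometries, from B3LYP-D3(BJ)/def2-SVP; reaction energies are differences between the separate, relaxed molecules of the two sides; the energies are electronic, in the gas phase. This step's reaction energy is -38.7 kcal/mol at B3LYP-D3(BJ)/def2-SVP and -43.0 kcal/mol at B3LYP-D3(BJ)/def2-TZVP; the shift is -4.3 kcal/mol. Over 256 counted steps of this class, the shift has a median of -3.9 kcal/mol, eight of ten from -4.5 kcal/mol to -3.5 kcal/mol; among those counted, this step lies inside that span. For a further step of this class, the class's rule gives that step's reaction energy at B3LYP-D3(BJ)/def2-TZVP as the one at B3LYP-D3(BJ)/def2-SVP less 3.9 kcal/mol, usually to within 0.6 kcal/mol, that span's farthest reach from its median; what the margin covers is the shift's spread among the counted steps, not the error of either level. This step by the rule: -38.7 kcal/mol less 3.9 kcal/mol comes to -42.6 kcal/mol, where B3LYP-D3(BJ)/def2-TZVP gives -43.0 kcal/mol, a gap of 0.4 kcal/mol, inside the margin.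

How often such an estimate holds was counted on some computed cases of the class; for further cases it may hold less often.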